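Let us begin with what the forecaster has in front of it when it starts. It can see the structures, and it is told which bonds change. It cannot see a single number of the calculation: no energy, no distance, no charge, no orbital. We put the same drawing on the board: `[N-:6]=[N+:5]=[O:7].C1CC1[CH:9]=[CH2:8]>>C1CC1[C@@H:9]1[N:6]=[N:5][O:7][CH2:8]1`. Partner A is `[N-:6]=[N+:5]=[O:7]`, which bears N5, N6 and O7, and partner B is `[CH2:8]=[CH:9]C1CC1`, which bears C8 and C9. As drawn, from left to right, this step is a 1,3-dipolar cycloaddition of nitrous oxide to an alkene.

Let us read the drawing slowly, atom by atom. Partner A is a chain with N5 in the middle, N6 at one end and O7 at the other, drawn with a positive charge on N5 and a negative charge on N6. Partner B carries a three-membered carbon ring, and the vinyl group is attached to that ring: C9 is the carbon joined to the ring, and C8 is the terminal methylene. Two bonds form, O7-C8 and N6-C9. In the product a five-membered ring closes, made of C8, C9, N6, N5 and O7. In the same step C8-C9 drops to a single bond and O7-N5 drops to a single bond.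

The forecaster reasoned that this dipole would be a poor partner. It reasoned that the dipole would be very stable and reluctant to bend, and that the orbital gap to a plain alkene would be large. It thought that two combining molecules would lose translational and rotational freedom, and that the barrier in free energy should sit well above the electronic one. Both forming bonds were expected to be long at the saddle point. The forecaster reasoned that N6 would be the more nucleophilic end with the larger orbital coefficient (probably a mistake, since in nitrous oxide the nucleophilic end is usually taken to be the oxygen), and that N6-C9 should therefore be somewhat shorter than O7-C8. The forecaster judged that distortion of the dipole would dominate the barrier, and that the transition state should stand roughly midway between reactants and product.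

Now we turn to the calculation and take the questions in turn. What does the path look like on its way from the separated partners to the ring? The path has a single stage.

Take the oxygen end of partner A. The optimised structure has O7-C8 at 2.04 Å at the transition state. The forecast of 2.30 Å for O7-C8 is 0.26 Å longer than the calculated value. In the ring itself we find O7-C8 at 1.43 Å at the product end of the path. Now the nitrogen end. The computed saddle point has N6-C9 at 2.03 Å at the transition state. The forecast of 2.20 Å for N6-C9 is 0.17 Å longer than the calculated value. The ring then has N6-C9 at 1.49 Å at the product end of the path.

Lengths are one measure of a forming bond, and we want a second one. As a convention, bond orders are Wiberg bond orders in the IAO basis and charges are IAO charges, at B3LYP-D3(BJ)/def2-SVP. The saddle point carries an O7-C8 bond order of 0.37 at the transition state and an N6-C9 bond order of 0.43. The bonds drawn in the partners stand at an O7-N5 bond order of 1.38, a C8-C9 bond order of 1.46 and an N6-N5 bond order of 2.09. O7-C8 has covered 39% of the way to its product bond order, and N6-C9 has covered 44% of the way to its product bond order. On average the two forming bonds stand at 42% of their change in bond order, and the calculation has a synchronicity of 0.94 at the transition state. On the place of the saddle point along the path, the blind forecast that the transition state would be central holds: the saddle point is central.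

What about charge passing between the partners? Partner B has given up 0.17 e of charge at the transition state, and partner A has taken up 0.17 e of charge at the transition state. At C8 we compare the two points: a charge of -0.31 e on C8 at the reactant end of the path against a charge of -0.21 e on C8 at the transition state. For the separated partners, the gap from the HOMO of partner A to the LUMO of partner B at B3LYP-D3(BJ)/def2-SVP, 9.7 eV, is larger than the gap from the HOMO of partner B to the LUMO of partner A at B3LYP-D3(BJ)/def2-SVP, 6.1 eV.

Now we are ready for energies, and we fix the convention once. For the rest of this discussion, here the level is ωB97M-V/def2-TZVP//B3LYP-D3(BJ)/def2-SVP in the gas phase, energies are told in free energy (low modes after Grimme, 1 atm) and a barrier is measured from the separated molecules, save where something else is named. We begin with the cost of distorting each partner into its saddle-point shape and the interaction between them. The 35.9 kcal/mol of electronic energy to distort partner A, the 9.0 kcal/mol of electronic energy to distort partner B and the electronic interaction energy of -20.1 kcal/mol between them add up to the barrier of 24.8 kcal/mol in electronic energy above the separated molecules at B3LYP-D3(BJ)/def2-SVP in the gas phase. Between the two ends of the step, the calculation has a reaction energy that comes to 3.6 kcal/mol in free energy (low modes after Grimme, 1 atm) between the separate, relaxed molecules of the two sides at ωB97M-V/def2-TZVP//B3LYP-D3(BJ)/def2-SVP in the gas phase.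

Last comes the height of the climb. On that question, the barrier in free energy (low modes after Grimme, 1 atm) above the separated molecules in the gas phase, always with the saddle point and the minima on both sides as optimised at B3LYP-D3(BJ)/def2-SVP, comes to 36.8 kcal/mol at B3LYP-D3(BJ)/def2-SVP, 34.1 kcal/mol at B3LYP-D3(BJ)/6-31G(d), 37.1 kcal/mol at PBE0-D3(BJ)/def2-SVP, 41.3 kcal/mol at ωB97X-D/6-311+G(d,p) and 41.7 kcal/mol at ωB97M-V/def2-TZVP. The blind forecast of 37.0 kcal/mol for the barrier in free energy (low modes after Grimme, 1 atm) above the separated molecules at ωB97M-V/def2-TZVP//B3LYP-D3(BJ)/def2-SVP in the gas phase lies 4.7 kcal/mol under the calculated value.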